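The reaction as drawn is `CC(=O)/[CH:7]=[N+:8](/C)[O-:3].C[C:5](C)=[CH:4]OC(F)(F)F>>CC(=O)[C@@H:7]1[N:8](C)[O:3][C@@H:4](OC(F)(F)F)[C:5]1(C)C`. In the left-hand molecule, C7 carries an acetyl group and one hydrogen and stands double-bonded to N8. N8 carries a methyl group and O3. In its partner, C5 carries two methyl groups, and C4 carries a trifluoromethoxy group and one hydrogen.

As drawn, from left to right, this step is a 1,3-dipolar cycloaddition of a nitrone to an alkene.

Which bonds have to change? C7-C5 forms and O3-C4 forms. C7-N8 drops to a single bond, and C5-C4 drops to a single bond.

What shape does the saddle point take? The saddle point and the minima on both sides were optimised at B3LYP-D3(BJ)/def2-SVP. At the saddle point, C7, N8, O3, C4 and C5 form a ring of five atoms. The shape there is endo, with the trifluoromethoxy group as the reference group, and the acetyl carbonyl group lies s-trans to the reacting C7-N8 double bond.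

How high is the barrier at the level of those geometries, and what energy separates the two sides? The setting, unless another is named: electronic energy, B3LYP-D3(BJ)/def2-SVP, the gas phase, with a barrier measured from the separated molecules. The calculation finds a barrier that comes to 12.1 kcal/mol above the separated molecules, in electronic energy at B3LYP-D3(BJ)/def2-SVP in the gas phase. Between the two sides of the step lies a reaction energy of -31.8 kcal/mol between the separate, relaxed molecules of the two sides, in electronic energy at B3LYP-D3(BJ)/def2-SVP in the gas phase.

What does a single point at ωB97M-V/def2-TZVP give for these two quantities? For the saddle point, this level yields a barrier that comes to 17.9 kcal/mol above the separated molecules, in electronic energy at ωB97M-V/def2-TZVP//B3LYP-D3(BJ)/def2-SVP in the gas phase. Between the two sides stands a reaction energy of -38.1 kcal/mol between the separate, relaxed molecules of the two sides, in electronic energy at ωB97M-V/def2-TZVP//B3LYP-D3(BJ)/def2-SVP in the gas phase. How far apart are the two barriers? With B3LYP-D3(BJ)/def2-SVP as the reference, ωB97M-V/def2-TZVP//B3LYP-D3(BJ)/def2-SVP gives a barrier, counted from the separated molecules, that is 5.8 kcal/mol higher, in electronic energy in the gas phase.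

And a single point at ωB97X-D/6-311+G(d,p), which differs in both its name of functional and its basis set? Here the saddle point comes out with a barrier that comes to 18.3 kcal/mol above the separated molecules, in electronic energy at ωB97X-D/6-311+G(d,p)//B3LYP-D3(BJ)/def2-SVP in the gas phase. The two sides are separated by a reaction energy of -35.3 kcal/mol between the separate, relaxed molecules of the two sides, in electronic energy at ωB97X-D/6-311+G(d,p)//B3LYP-D3(BJ)/def2-SVP in the gas phase. What remains is the distance of this barrier from the one at the level of the geometries. With B3LYP-D3(BJ)/def2-SVP as the reference, ωB97X-D/6-311+G(d,p)//B3LYP-D3(BJ)/def2-SVP gives a barrier, counted from the separated molecules, that is 6.2 kcal/mol higher, in electronic energy in the gas phase.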